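The bonds to be made and broken are named by the atom labels in `ON[C:8](C[CH2:4][CH2:9][NH2:3])=[O:5]>>ON[C:8]1([OH:5])C[CH2:4]1.[NH:3]=[CH2:9]`. The class of this step gathers steps that start from one molecule, drawn from a public data set and recomputed at one level, in each of which, as here, a carbon-carbon bond forms, a hydrogen-oxygen bond forms, a carbon-carbon bond breaks, a hydrogen-nitrogen bond breaks, a carbon-nitrogen single bond becomes a double bond and a carbon-oxygen double bond becomes a single bond. The class takes in which changing bonds share an atom and leaves out all else in a structure; in size the members go up to 10 non-hydrogen atoms. The reactant is one open chain with a primary amino group at one end and a hydroxamic acid group at the other. N3 carries H3 and one further hydrogen and is bonded to C9. C9 and C4 are methylene carbons, and C4 is joined through one unlabelled methylene carbon to the carbonyl carbon C8. C8 bears the carbonyl oxygen O5 and a nitrogen that carries a hydroxy group. In the step, C4-C8 forms and C9-C4 breaks. N3-H3 breaks and O5-H3 forms. C9-N3 rises to a double bond, and C8-O5 drops to a single bond. At the saddle point the reacting atoms form a ring of six atoms: C4, C8, O5, H3, N3 and C9. One product holds a new three-membered carbon ring of C4, C8 and the unlabelled methylene carbon, in which C4 is a ring methylene and C8 now bears the hydroxy group of O5 and the former H3 beside its nitrogen substituent. The other product is methanimine, with C9 as its methylene end and N3 as an imine nitrogen bearing one hydrogen. The two barriers are taken from the minimum at the reactant end of the path; one level serves throughout, B3LYP-D3(BJ)/def2-SVP in the gas phase, for geometries and harmonic frequencies too; in this class one molecule passes through the saddle point. The zero-point energy is the vibrational energy left at absolute zero; the saddle point's share less the starting point's is added to the electronic barrier. In electronic energy the barrier is 81.3 kcal/mol, with zero-point energy 76.7 kcal/mol: this step's correction comes to -4.6 kcal/mol. 53 steps of the class are counted: their median correction is -3.3 kcal/mol, and four of five run from -4.6 kcal/mol to -1.9 kcal/mol; this step's correction lies at the lower end of that range. An estimate for a further step of the class: its electronic barrier with 3.3 kcal/mol taken off, give or take 1.4 kcal/mol; at least four counted steps in five bear that out. Checked on this step itself: 78.0 kcal/mol from the rule, 76.7 kcal/mol from the calculation, a distance of 1.3 kcal/mol, inside the margin.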